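`C[n:1]1[n:4][n:6][c:3](CC2OCCO2)[n:7]1>>C[N-:1][N+:7]#[C:3]CC1OCCO1.[N:4]#[N:6]`

`CCCC[c:3]1[n:6][n:4][n:1](C)[n:7]1>>CCCC[C:3]#[N+:7][N-:1]C.[N:6]#[N:4]`

Read from left to right, both reactions drawn here are of one class: each is a loss of dinitrogen from a 2-substituted tetrazole to a nitrile imine.

The 1,3-dioxolan-2-yl member carries a 1,3-dioxolan-2-yl ring where the propyl member carries a propyl chain, and that is the single change between them. Each of these groups stands on a methylene carbon bonded to C3. The changed group therefore sits next to the methylene, one atom away from a reacting atom. The 1,3-dioxolan-2-yl ring has five atoms, two oxygens and three carbons, and it joins the methylene through the carbon between the two oxygens. Each reactant is a five-membered tetrazole ring running N1, N4, N6, C3, N7 and back to N1, with four nitrogens and one carbon; a methyl group stands on N1. In both reactions two ring bonds break, C3-N6 and N1-N4. N4 and N6 leave as dinitrogen, drawn with a triple bond between them. The other product is an open chain: the methyl group on N1, which carries a negative formal charge, then N7, with a positive formal charge, then C3, joined to N7 by a triple bond and still holding the methylene and the changed group.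

Both media are asked on one set of geometries, optimised in the gas phase; at 1.0 kcal/mol or less a gap counts as too close to call; for either member a barrier is the height above the reactant at its lowest located minimum; the numbers compared are electronic energies at B3LYP-D3(BJ)/def2-SVP. The 1,3-dioxolan-2-yl member's barrier stands at 42.7 kcal/mol and the propyl member's at 44.0 kcal/mol in the gas phase, a gap of 1.3 kcal/mol with the 1,3-dioxolan-2-yl member as the lower. In a conductor-like polarizable continuum model of acetonitrile, the 1,3-dioxolan-2-yl member has a barrier of 46.0 kcal/mol and the propyl member one of 47.0 kcal/mol: the two lie 1.0 kcal/mol apart, too close to call. Set against the gas phase, the conductor-like model of acetonitrile moves the 1,3-dioxolan-2-yl member's barrier by +3.3 kcal/mol and the propyl member's by +3.0 kcal/mol; taken as the propyl member's barrier less the 1,3-dioxolan-2-yl member's, the gap is +1.3 kcal/mol in the gas phase and +1.0 kcal/mol in the conductor-like model of acetonitrile, a move of 0.3 kcal/mol. With 46 pairs of 46 reactions of this class counted, barriers move by 3.0 kcal/mol in the median, gaps by 0.4 kcal/mol, each taken without its sign; in eight of ten pairs the gap moves by 1.3 kcal/mol at most; 30 of the pairs have a gap that is called in the gas phase: in the conductor-like model of acetonitrile the order is kept in 24 of these, turned round in none and too close to call in 6; the count holds this pair too. When a further pair of the class is taken up, the gap in the gas phase carries over to the conductor-like model of acetonitrile as it is, within 1.3 kcal/mol in eight cases of ten; against a gap's 0.4 kcal/mol, a barrier's own median move is 3.0 kcal/mol: twice as much or more; how true the continuum model is lies outside these numbers. With 0.3 kcal/mol, the move of this pair's gap lies within the 1.3 kcal/mol that eight of ten keep; and the order that is called in the gas phase cannot be called in the conductor-like model of acetonitrile.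

How often such an estimate holds was counted on some computed cases of the class; for further cases it may hold less often.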